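`CO[C:9](=[CH2:7])[O:2][CH2:1][C:8](c1ccccn1)=[CH2:4]`

C7-C4 and O2-C1 are my two bonds, and I need the drawing to place them: `CO[C:9](=[CH2:7])[O:2][CH2:1][C:8](c1ccccn1)=[CH2:4]>>CO[C:9]([CH2:7][CH2:4][C:8](c1ccccn1)=[CH2:1])=[O:2]`. I read the chain atom by atom. C7 is double-bonded to C9. C9 carries a methoxy group and O2. O2 is joined to C1, C1 is joined to C8, and C8 is double-bonded to C4. C8 also carries a six-membered ring with one nitrogen. C7-C4 forms. O2-C1 breaks. C9-O2 rises to a double bond. C1-C8 rises to a double bond. C7-C9 drops to a single bond. C8-C4 drops to a single bond. C9 ends as the carbon of an ester group, and C1 ends as a methylene end on C8.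

As drawn, from left to right, this step is a Claisen-type [3,3]-sigmatropic rearrangement of an allyl vinyl or allyl aryl ether, sulfide or amine.

Now I need structures to stand on. The saddle point and the minima on both sides were optimised at B3LYP-D3(BJ)/def2-SVP, and every other level here is a single point on those structures. At the saddle point the reacting atoms form a ring of six atoms, in a chair. Two questions stay open. How high is the barrier at each level? By how much does each level differ from the level of the structures?

I fix my convention: energies are given in electronic energy at B3LYP-D3(BJ)/def2-SVP in the gas phase and a barrier is counted from the reactant at its lowest located minimum, unless something else is named. The calculation gives an 18.8 kcal/mol barrier in electronic energy above the reactant at its lowest located minimum at B3LYP-D3(BJ)/def2-SVP in the gas phase, and I take that as my reference. The next single point gives a 17.6 kcal/mol barrier in electronic energy above the reactant at its lowest located minimum at B3LYP-D3(BJ)/def2-TZVP//B3LYP-D3(BJ)/def2-SVP in the gas phase. I turn to another name, and there I get a 21.9 kcal/mol barrier in electronic energy above the reactant at its lowest located minimum at M06-2X/6-31G(d)//B3LYP-D3(BJ)/def2-SVP in the gas phase. Keeping that name and changing the basis set, I have a 23.2 kcal/mol barrier in electronic energy above the reactant at its lowest located minimum at M06-2X/def2-TZVP//B3LYP-D3(BJ)/def2-SVP in the gas phase. One name remains, and it comes with a 20.3 kcal/mol barrier in electronic energy above the reactant at its lowest located minimum at PBE0-D3(BJ)/def2-SVP//B3LYP-D3(BJ)/def2-SVP in the gas phase.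

Now the other end of the path. How does the product stand against the reactant? I begin with a reaction energy of -36.4 kcal/mol in electronic energy between the reactant and the product, each at its lowest located minimum at B3LYP-D3(BJ)/def2-SVP in the gas phase. The next entry on my list is a reaction energy of -36.8 kcal/mol in electronic energy between the reactant and the product, each at its lowest located minimum at B3LYP-D3(BJ)/def2-TZVP//B3LYP-D3(BJ)/def2-SVP in the gas phase. I write down a reaction energy of -36.4 kcal/mol in electronic energy between the reactant and the product, each at its lowest located minimum at M06-2X/6-31G(d)//B3LYP-D3(BJ)/def2-SVP in the gas phase. Beside it goes a reaction energy of -34.6 kcal/mol in electronic energy between the reactant and the product, each at its lowest located minimum at M06-2X/def2-TZVP//B3LYP-D3(BJ)/def2-SVP in the gas phase. I close this list with a reaction energy of -37.6 kcal/mol in electronic energy between the reactant and the product, each at its lowest located minimum at PBE0-D3(BJ)/def2-SVP//B3LYP-D3(BJ)/def2-SVP in the gas phase.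

Back to the barrier, for the differences, in the same order. I take the first pair. From B3LYP-D3(BJ)/def2-SVP to B3LYP-D3(BJ)/def2-TZVP//B3LYP-D3(BJ)/def2-SVP the barrier, counted from the reactant at its lowest located minimum, falls by 1.2 kcal/mol; both barriers are in electronic energy in the gas phase. I set the next pair beside it. From B3LYP-D3(BJ)/def2-SVP to M06-2X/6-31G(d)//B3LYP-D3(BJ)/def2-SVP the barrier, counted from the reactant at its lowest located minimum, rises by 3.1 kcal/mol; both barriers are in electronic energy in the gas phase. The same reference serves again for the third pair. From B3LYP-D3(BJ)/def2-SVP to M06-2X/def2-TZVP//B3LYP-D3(BJ)/def2-SVP the barrier, counted from the reactant at its lowest located minimum, rises by 4.4 kcal/mol; both barriers are in electronic energy in the gas phase. One pair is left. From B3LYP-D3(BJ)/def2-SVP to PBE0-D3(BJ)/def2-SVP//B3LYP-D3(BJ)/def2-SVP the barrier, counted from the reactant at its lowest located minimum, rises by 1.5 kcal/mol; both barriers are in electronic energy in the gas phase.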